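`OC[NH2:8].C[NH+:9](C)[O-:2]`

Start with what the forecaster could see, and what it could not. It had the structures, the bonds that change, the level, the medium and the question; it had no number of the calculation. You share that view for a moment, so read the structures with me.

One molecule has N9 with a positive formal charge, two methyl groups and H9. N9 is bonded to O2, which bears a negative formal charge. The other molecule has an amino group on a carbon that also bears a hydroxyl group, and its nitrogen N8 carries H8. Which bonds change? N8-H9 and O2-H8 form, while H9-N9 and N8-H8 break. So N8 receives one hydrogen and hands over another, and the amino molecule leaves the step with the same drawn structure it had on arrival.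

What would you make of that with no computer at hand? The forecaster reasoned that moving a proton from nitrogen to oxygen should release a great deal of energy. It argued that the neutral product should be far more stable than the form with separated charges. It expected the two molecules to bind strongly on meeting. The saddle point should then lie close above the separated molecules.

And how would the transition state look? The forecaster concluded that so strongly exothermic a step should have an early transition state. H9 would still sit close to N9, and H8 would still be far from O2.

Now turn to the calculation, beginning with names. Partner A is `C[NH+:9](C)[O-:2]`, which bears O2, H9 and N9, and partner B is `[NH2:8]CO`, which bears H8 and N8. The path has a single stage.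

How do the frontier orbitals of this pair stand? Partner A has the HOMO of partner A at -5.1 eV at B3LYP-D3(BJ)/def2-SVP and the LUMO of partner A at 0.7 eV at B3LYP-D3(BJ)/def2-SVP. Partner B has the HOMO of partner B at -6.4 eV at B3LYP-D3(BJ)/def2-SVP and the LUMO of partner B at 1.2 eV at B3LYP-D3(BJ)/def2-SVP. Pair them across the two molecules: the gap from the HOMO of partner B to the LUMO of partner A at B3LYP-D3(BJ)/def2-SVP, 7.1 eV, is larger than the gap from the HOMO of partner A to the LUMO of partner B at B3LYP-D3(BJ)/def2-SVP, 6.4 eV.

What about the energies? One convention comes ahead of them: energies are given in electronic energy at M06-2X/def2-TZVP//B3LYP-D3(BJ)/def2-SVP in the gas phase, unless something else is named, and a barrier is counted from the separated molecules. Between the two sides of the equation stands a reaction energy of -18.2 kcal/mol in electronic energy between the separate, relaxed molecules of the two sides at M06-2X/def2-TZVP//B3LYP-D3(BJ)/def2-SVP in the gas phase. And how high is the climb? It comes out as a barrier of 2.4 kcal/mol in electronic energy above the separated molecules at ωB97M-V/def2-TZVP//B3LYP-D3(BJ)/def2-SVP in the gas phase. Its counterpart is a barrier of 2.0 kcal/mol in electronic energy above the separated molecules at M06-2X/def2-TZVP//B3LYP-D3(BJ)/def2-SVP in the gas phase. The blind forecast of 1.5 kcal/mol for the barrier in electronic energy above the separated molecules at M06-2X/def2-TZVP//B3LYP-D3(BJ)/def2-SVP in the gas phase was 0.5 kcal/mol too low, which counts as a hit.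

Next, where do the hydrogens stand? For H9-N9 you find an H9-N9 distance of 1.05 Å at the reactant end of the path and then an H9-N9 distance of 1.24 Å at the transition state. The forecast of 1.18 Å for H9-N9 was 0.06 Å too short, which counts as a hit.

O2-H8 is the new bond on the oxygen. Here the calculation pairs an O2-H8 distance of 0.98 Å at the product end of the path with an O2-H8 distance of 1.27 Å at the transition state. The forecast of 1.55 Å for O2-H8 was 0.28 Å too long.

And the other two bonds? The remaining pair shows an N8-H9 distance of 1.39 Å and an N8-H8 distance of 1.26 Å.

Lengths alone leave one question open: how far has the whole event come? You need a measure for that, and here it is: the charges are IAO charges and the bond orders are of Wiberg's kind, in the IAO basis, at B3LYP-D3(BJ)/def2-SVP. On the two bonds that appear in the product, the bond order of N8-H9 at the transition state, 0.39, and that of O2-H8, 0.41, are about the same. On the two that belong to the reactants, the bond order of H9-N9 at the transition state, 0.50, and that of N8-H8, 0.50, are about the same. The four forming and breaking bonds have made 42% of their change in bond order on average at the transition state, and N8-H9, O2-H8, H9-N9 and N8-H8 are about equally far along at the transition state. The blind forecast that the transition state would be early does not hold: this is a central transition state.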